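How high a barrier stands between this radical and a new ring? The step as drawn is `C(N(c1[c:2]c(C)c(Cl)cc1)C(=O)C(=O)NC1CC(C)(C)NC(C)(C1)C)[CH:5]=[CH2:8]>>C(C(=O)NC1CC(C)(C)NC(C)(C)C1)(N1C[C@H:5]([c:2]2c(C)c(Cl)ccc21)[CH2:8])=O`. The step is a closure of a five-membered ring by an aryl radical on an allyl group.

On the left, the radical centre is C2, a carbon of the benzene ring that carries no hydrogen. Its neighbours in that ring are the carbon bearing the methyl group and the carbon bearing nitrogen. The chlorine sits on the ring carbon next to the one with the methyl group. The nitrogen holds the allyl group, whose inner alkene carbon is C5 and whose terminal methylene carbon is C8. The same nitrogen also holds a chain of two adjacent carbonyl groups, which runs on through an amide nitrogen to a tetramethylpiperidine ring.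

Reading across the arrow, C5-C2 forms and C8-C5 turns into a single bond. In the product, C5 is a ring carbon and C8 is a methylene radical attached to it.

How far apart are C5 and C2 in the transition state? And does C8-C5 there look like the double bond on the left or the single bond on the right? The computation finds C5-C2 at 2.36 Å at the saddle and a C8-C5 distance of 1.34 Å at the saddle. For comparison, there is a C8-C5 distance of 1.32 Å at the reactant end. Across the arrow stand a C8-C5 distance of 1.49 Å in the path's last minimum and a C5-C2 distance of 1.51 Å at the product end.

That leaves the energy. For these numbers, barriers count from the minimum on the reactant side, in gas-phase free energy (low modes after Grimme, at 298 K and 1 atm). The origin of both geometries and energies is OrbMol v2 (a neural network potential).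

So what does the closure cost, and where does the step finish? The closure has a barrier of 2.5 kcal/mol. The ring-closed radical comes out with a reaction energy of -36.6 kcal/mol, from start to end of the path. The barrier is that of one starting conformer. The potential was fitted to ωB97M-V with def2-TZVPD.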